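Which bonds change in the step `N#Cc1cccc([C:9]#[N+:3][N-:2][CH:7]=[CH2:8])c1>>N#Cc1cccc([C:9]2=[N:3][N:2]=[CH:7][CH2:8]2)c1`, and what do two kinds of calculation give for its barrier?

C9 carries an aryl group, a benzene ring with a cyano group meta to C9, and a triple bond to N3. N3 bears the formal positive charge and is joined by a single bond to N2, which bears the formal negative charge. N2 carries a vinyl group: C7, with one hydrogen, stands on N2 and is double-bonded to C8, a methylene end. The step drawn here, read from left to right, is a 1,5-electrocyclisation of an N-vinyl nitrile imine.

The chain of C9, N3, N2, C7 and C8 is open in the reactant, with C9 at one end and C8 at the other. These two ends are the atoms that meet: C9-C8 forms, and it is the one new bond between atoms that were apart. The bond C9-N3 drops to a double bond. The bond C7-C8 drops to a single bond. The bond N2-C7 rises to a double bond. Every hydrogen stays where it is drawn: C7 keeps its one hydrogen and C8 its two. The aryl group stays on C9, and the bonds of its cyano group stand outside the list of those that change.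

The product `N#Cc1cccc([C:9]2=[N:3][N:2]=[CH:7][CH2:8]2)c1` is neutral as drawn and holds a new five-membered ring. In it C8 is a ring methylene, C7 a ring carbon with one hydrogen, and C9 the ring carbon that bears the aryl group.

On geometries from B3LYP-D3(BJ)/def2-SVP throughout: electronic energies in the gas phase, with barriers from the reactant at its lowest located minimum. From B3LYP/def2-SVP to B3LYP-D3(BJ)/def2-SVP this step's barrier goes from 19.5 kcal/mol to 17.6 kcal/mol: by -1.9 kcal/mol. The 100 steps of its class computed alike show -1.5 kcal/mol in the median for that change, eight of ten between -2.0 kcal/mol and -0.7 kcal/mol: this step lies inside that span. A next step of this class computed alike: its barrier at B3LYP/def2-SVP plus the class's median, give or take 0.8 kcal/mol, is what to expect at B3LYP-D3(BJ)/def2-SVP: it held in eight of ten or more of these steps. For this step the sum is 18.0 kcal/mol and the barrier at B3LYP-D3(BJ)/def2-SVP 17.6 kcal/mol: 0.4 kcal/mol apart, within the allowance; with nothing added the two barriers lie 1.9 kcal/mol apart; this step is itself among the 100 steps counted.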